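`Clc1ccccc1[C:2]#[N+:9][S-:5].C[C:6]#[C:8]Br`

Two structures go into this step, and the substituents on the reacting atoms can be read straight off them. In the first, C2 carries a phenyl ring with a chlorine on the ring carbon next to the point of attachment. C2 is joined to N9 and N9 to S5, with the formal positive charge drawn on N9 and the formal negative charge on S5. In the second, C6 carries a methyl group and C8 carries a bromine, and these two carbons are joined by a triple bond. The reaction as drawn is `Clc1ccccc1[C:2]#[N+:9][S-:5].C[C:6]#[C:8]Br>>C[c:6]1[c:2](-c2ccccc2Cl)[n:9][s:5][c:8]1Br`.

The step drawn here, read from left to right, is a 1,3-dipolar cycloaddition of a nitrile sulfide to an alkyne.

The product is a five-membered ring with sulfur and nitrogen as neighbours. Reading the labels around that ring gives S5, N9, C2, C6 and C8. Two new bonds are required: C2-C6 joins the carbon bearing the chlorinated phenyl ring to the carbon bearing the methyl group, and S5-C8 joins sulfur to the carbon bearing the bromine. C2-N9 and C6-C8 are drawn as triple bonds on the left and as ring bonds on the right. What the structures leave open concerns the height of the path and the way these bonds change along it.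

By bond order is meant the Wiberg bond order in the IAO basis, by charge the IAO charge. Energies are given in electronic energy at B3LYP-D3(BJ)/def2-SVP in the gas phase, unless something else is named, and a barrier is counted from the complex of the two partners.

The atoms to look at are C2 and C6 on one side of the forming ring, S5 and C8 on the other. In the calculation, 2% into the stretch of the path in which the bonds change, the electronic energy at B3LYP-D3(BJ)/def2-SVP in the gas phase stands at 13.3 kcal/mol above the complex of the two partners; C2-C6 is 2.71 Å long (bond order 0.05), S5-C8 is 2.86 Å long (0.08).

Where on this path does the transition state lie? The transition state comes at 24% of the stretch of the path in which the bonds change. The calculation finds a barrier of 17.4 kcal/mol in electronic energy above the complex of the two partners at B3LYP-D3(BJ)/def2-SVP in the gas phase. Beside it stands a barrier of 18.9 kcal/mol in electronic energy above the complex of the two partners at ωB97M-V/def2-TZVP//B3LYP-D3(BJ)/def2-SVP in the gas phase.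

How far have the bond changes come at that point? Judged by how far the bond changes have come, the transition state is early.

Do C2-C6 and S5-C8 change together or one after the other? At the transition state, S5-C8 and C2-C6 are about equally far along. Over the stretch as a whole, where does each of them reach the middle of its change? C2-C6 reaches half of its change at 51% of the stretch of the path in which the bonds change, and S5-C8 reaches half of its change at 49% of that stretch.

In how many stages does the path run? The path has a single stage.

C2-C6 and S5-C8 are again the bonds to look at. Next on the path, 51% into the stretch of the path in which the bonds change, the electronic energy at B3LYP-D3(BJ)/def2-SVP in the gas phase stands at 3.9 kcal/mol above the complex of the two partners; C2-C6 is 2.02 Å long (bond order 0.61), S5-C8 is 2.39 Å long (0.60).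

At 51% of that stretch the path is not yet at its end: the energy there lies 76.4 kcal/mol above the minimum at the product end of the path. The calculation gives a -72.5 kcal/mol reaction energy in electronic energy between the minima at the two ends of the path at B3LYP-D3(BJ)/def2-SVP in the gas phase. On the same geometries the more reliable ωB97M-V/def2-TZVP gives this step a reaction energy of -82.9 kcal/mol.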